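`c1(cc(C)[nH]n1)-n1c[c:1](c2ccc(O[C@@H](C)c3ncc(F)cc3)nc12)[C:4](=[O:2])[N:3]1[CH2:6]CO[C@H]([CH2:5]1)C`

The moving bond has company at both ends. On the carbon C4 sit the carbonyl oxygen O2 and C1, a carbon of the five-membered ring in a fused pyrrole and pyridine core. On the nitrogen N3 sit the methylene carbons C5 and C6, both members of a six-membered morpholine ring. C5 leads to the ring carbon that carries a methyl group, while C6 leads to a methylene bonded to the ring oxygen. The full molecule is this: `c1(cc(C)[nH]n1)-n1c[c:1](c2ccc(O[C@@H](C)c3ncc(F)cc3)nc12)[C:4](=[O:2])[N:3]1[CH2:6]CO[C@H]([CH2:5]1)C`. No bond forms or breaks: this is a turn around the bond from carbon to nitrogen of a tertiary amide. Farther out, the pyrrole nitrogen of the core bears a methylpyrazole, and the pyridine ring bears an ether oxygen leading through a methyl-bearing carbon to a fluoropyridine. The origin of the energies and structures is OrbMol v2, which is a neural network potential. The drawing leaves several matters open. Which of C5 and C6 holds the side of O2 at each end of the path? Does N3 keep its three bonds in one plane on the way over, or does it fold into a pyramid? Does C4-N3 stretch at the top? Does the core stay still during the turn? What does the passage cost, and do the two ends differ in energy?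

The ends answer the first question. The side of O2 is held by C5 in the first minimum and by C6 in the second minimum. The torsions trace the path between them. The dihedral angle O2-C4-N3-C6 is about 155° in the first minimum, 65° at the saddle and about 0° in the second minimum, and the torsion O2-C4-N3-C5 goes from about 0° through -60° in the transition state to about -165°. At the saddle point both groups on N3 lean toward O2, one on each face of the carbonyl plane. At the transition state the total of the bond angles around N3 comes to about 335°; it is 355° in the first minimum and 358° in the second minimum. In the first minimum C4-N3 is 1.37 Å, at the saddle point 1.44 Å, in the second minimum 1.37 Å. The neighbouring bonds at C4 follow. At the transition state C4-O2 reads 1.21 Å; it is 1.22 Å in the first minimum and 1.22 Å in the second minimum. C4-C1 is 1.46 Å in the transition state, against 1.48 Å in the first minimum and 1.49 Å in the second minimum. A turn about C1-C4 comes with the motion. OrbMol v2 was built to copy ωB97M-V/def2-TZVPD. That leaves the energies. Numbers mean gas-phase electronic energy, counted from the starting minimum. The turn takes a climb of 12.5 kcal/mol to the saddle point. The barrier is that of one starting conformer. The end minus the start is 0.6 kcal/mol, too little to call one the lower. Just one of the two ways over the top was computed.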